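`CC(C)/[CH:7]=[S+:4]/[O-:5].c1ccc([C:3]#[CH:8])nc1`

How far does the barrier of this step depend on the level of theory?

The ring in which the bonds change has five atoms at the saddle point, C7, S4, O5, C8 and C3, and the labelled reaction lets you find each of them: `CC(C)/[CH:7]=[S+:4]/[O-:5].c1ccc([C:3]#[CH:8])nc1>>CC(C)[C@H:7]1[S:4][O:5][CH:8]=[C:3]1c1ccccn1`. The step drawn here, read from left to right, is a 1,3-dipolar cycloaddition of a sulfine (a thiocarbonyl oxide) to an alkyne.

Read the left side of the drawing atom by atom. C7 carries the isopropyl group and a double bond to S4, S4 bears a formal positive charge, and O5 bears a formal negative charge. In the other molecule, C3 and C8 share a triple bond. C3 carries the pyridine ring, attached at the carbon next to nitrogen, and C8 carries a hydrogen. Two bonds form: C7-C3 and O5-C8. C7-S4 drops to a single bond, and C3-C8, triple on the left of the drawing, is double on the right.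

The saddle point and the minima on both sides were optimised at B3LYP-D3(BJ)/def2-SVP. The other two levels, PBE0-D3(BJ)/def2-SVP and ωB97M-V/def2-TZVP, are single points on those geometries. Your question now opens into three. What does going to each of the other levels do to the barrier, and in which direction? How high is the barrier at each level? And what is the energy of the whole reaction at each of them?

Energies are given in electronic energy at B3LYP-D3(BJ)/def2-SVP in the gas phase, unless something else is named, and a barrier is counted from the separated molecules. Take the shifts before the barriers themselves, one level at a time. Begin with the level that keeps the basis set and has a different functional. Going from B3LYP-D3(BJ)/def2-SVP to PBE0-D3(BJ)/def2-SVP//B3LYP-D3(BJ)/def2-SVP, in electronic energy in the gas phase, moves the barrier, counted from the separated molecules, by 0.5 kcal/mol, which counts as about the same. The remaining level has a different functional and a different basis set. Going from B3LYP-D3(BJ)/def2-SVP to ωB97M-V/def2-TZVP//B3LYP-D3(BJ)/def2-SVP, in electronic energy in the gas phase, raises the barrier, counted from the separated molecules, by 11.7 kcal/mol.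

Now the barriers themselves, in the same order of levels. Keeping the structures of the saddle point and of the minima on both sides as B3LYP-D3(BJ)/def2-SVP gave them, the barrier in electronic energy above the separated molecules in the gas phase is 7.7 kcal/mol at B3LYP-D3(BJ)/def2-SVP, 7.2 kcal/mol at PBE0-D3(BJ)/def2-SVP and 19.4 kcal/mol at ωB97M-V/def2-TZVP.

There remains the energy between the two starting molecules and the product. How much separates them at each level? The level of the geometry assigns the step a reaction energy of -71.2 kcal/mol in electronic energy between the separate, relaxed molecules of the two sides at B3LYP-D3(BJ)/def2-SVP in the gas phase. Next in the same order comes a reaction energy of -78.7 kcal/mol in electronic energy between the separate, relaxed molecules of the two sides at PBE0-D3(BJ)/def2-SVP//B3LYP-D3(BJ)/def2-SVP in the gas phase. The third entry is a reaction energy of -56.6 kcal/mol in electronic energy between the separate, relaxed molecules of the two sides at ωB97M-V/def2-TZVP//B3LYP-D3(BJ)/def2-SVP in the gas phase.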